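I take the drawing as it stands: `C[N:5]=[N+:4]=[N-:8].CCCC[C:7]#[CH:9]>>CCCC[c:7]1[n:5](C)[n:4][n:8][cH:9]1`. Two bonds have to be made, N5-C7 and N8-C9. No bond has to break outright. N5 carries the methyl group. N4 is the central nitrogen, with the positive charge, and N8 is the terminal nitrogen, with the negative charge. C7 carries the butyl chain and C9 carries the hydrogen. I join N5 to C7 and N8 to C9, so a five-membered ring closes. Reading round it, I get C7, N5, N4, N8, C9. C7-C9 is a triple bond in the alkyne and a ring bond in the product.

The step drawn here, read from left to right, is a 1,3-dipolar cycloaddition of an azide to an alkyne.

At the saddle point the reacting atoms form a ring of five atoms. That saddle point and the minima on both sides were optimised at B3LYP-D3(BJ)/def2-SVP. Every other level here is a single point on those geometries. So I have three questions. How high is the barrier? What is the reaction energy? How far do these two numbers differ from level to level?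

Unless something else is named, an energy here is an electronic energy at B3LYP-D3(BJ)/def2-SVP in the gas phase and a barrier is counted from the separated molecules.

I start with the level of the geometries, where the calculation gives a 14.5 kcal/mol barrier at B3LYP-D3(BJ)/def2-SVP in the gas phase, in electronic energy, above the separated molecules. For the whole step I write down a reaction energy of -75.0 kcal/mol at B3LYP-D3(BJ)/def2-SVP in the gas phase, in electronic energy, between the separate, relaxed molecules of the two sides.

Now I turn to B3LYP/6-31G(d). Here I have an 18.6 kcal/mol barrier at B3LYP/6-31G(d)//B3LYP-D3(BJ)/def2-SVP in the gas phase, in electronic energy, above the separated molecules. For the whole step I note a reaction energy of -70.2 kcal/mol at B3LYP/6-31G(d)//B3LYP-D3(BJ)/def2-SVP in the gas phase, in electronic energy, between the separate, relaxed molecules of the two sides. I put the two barriers side by side. Set against B3LYP-D3(BJ)/def2-SVP, B3LYP/6-31G(d)//B3LYP-D3(BJ)/def2-SVP raises the barrier, counted from the separated molecules, by 4.1 kcal/mol; both barriers are in electronic energy in the gas phase.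

The next level on my list is ωB97M-V/def2-TZVP. On those same geometries I now have a 20.3 kcal/mol barrier at ωB97M-V/def2-TZVP//B3LYP-D3(BJ)/def2-SVP in the gas phase, in electronic energy, above the separated molecules. The whole step comes to a reaction energy of -75.0 kcal/mol at ωB97M-V/def2-TZVP//B3LYP-D3(BJ)/def2-SVP in the gas phase, in electronic energy, between the separate, relaxed molecules of the two sides. One more pair of barriers remains for me to set side by side. Set against B3LYP-D3(BJ)/def2-SVP, ωB97M-V/def2-TZVP//B3LYP-D3(BJ)/def2-SVP raises the barrier, counted from the separated molecules, by 5.8 kcal/mol; both barriers are in electronic energy in the gas phase.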